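`Br[C:6]#[N+:7][O-:3].C=CC(=O)[CH:1]=[CH2:2]`

Bromine stands on C6, the carbon of the nitrile oxide, and C6 is joined by a triple bond to N7, which carries a formal positive charge and bears O3 with a formal negative charge. The second partner is divinyl ketone: in the vinyl group that reacts, C1 stands on the carbonyl group and C2 is a methylene end. The two vinyl groups are identical as drawn, and one of them takes part; the other one and the carbonyl group appear unchanged in the product. The reaction as drawn is `Br[C:6]#[N+:7][O-:3].C=CC(=O)[CH:1]=[CH2:2]>>C=CC(=O)[C@@H:1]1[O:3][N:7]=[C:6](Br)[CH2:2]1`. Each end of the chain C6, N7, O3 finds a partner in this cycloaddition: O3 bonds to C1, next to the carbonyl group, and C6 bonds to the methylene end C2. Bromine stays on C6, which goes from two neighbours to three: bromine, N7 and C2. O3 goes from one neighbour to two, N7 keeps its two, and the product is drawn with no formal charges. C1 keeps its hydrogen and the carbonyl group and takes on O3, so it becomes a stereocentre, drawn in one configuration. The product is a dihydroisoxazole whose ring of five atoms runs C1, O3, N7, C6, C2, with a double bond between N7 and C6. The acryloyl group thus stands on C1, and C2 becomes the ring methylene between C1 and C6. At the saddle point the reacting atoms form a ring of five atoms, and the carbonyl group is s-cis to the reacting double bond. Each number in a solvent rests on single points at the gas-phase geometries, in electronic energy at B3LYP-D3(BJ)/def2-SVP, and is set against the gas phase; the barrier is counted from the complex of the two partners; up to 0.5 kcal/mol counts as about the same. For this cycloaddition the calculation finds a barrier of 8.1 kcal/mol in the gas phase. In acetonitrile the conductor-like model lowers the barrier by 0.1 kcal/mol and SMD lowers it by 0.8 kcal/mol: the first counts as about the same as in the gas phase. In toluene the conductor-like model leaves the barrier unchanged to the tenth of a kcal/mol and SMD lowers it by 0.4 kcal/mol: both count as about the same as in the gas phase. Acetonitrile and toluene leave the barrier about where the other does, 0.1 kcal/mol apart, both in the conductor-like model. By charge is meant the IAO charge. The labelled atoms are C6, which bears the bromine, N7 and O3 of the nitrile oxide, and C1 and C2 of the reacting vinyl group; at them C6-C2 and O3-C1 form, C2-C1 drops to a single bond and C6-N7 goes from a triple to a double bond. Signs aside, the labelled atoms bear 0.19 e less charge at the transition state than at the reactant end of the path. In every 100 steps computed alike whose labelled atoms bear over 0.10 e less charge, signs aside, at the transition state, acetonitrile in the conductor-like model lowers the barrier in 31, raises it in 31 and leaves it about the same in 38: this step belongs to the 38 with about the same barrier; in SMD acetonitrile lowers this step's barrier.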